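Two bonds define the step `COC[S@:8](=O)[O:1][CH2:6][C:7]#[C:5]C>>COC[S:8](=O)([C:5](C)=[C:7]=[CH2:6])=[O:1]`: C5-S8 forms and C6-O1 breaks. As drawn, from left to right, this step is a [2,3] rearrangement of a propargyl sulfinate to an allenyl sulfone. In the reactant, O1 links S8 to the methylene carbon C6; C6 is joined to C7, and C7 is triple-bonded to C5, which carries a methyl group. S8 holds the methoxymethyl group and a second oxygen. On the product side S8 bears both oxygens as double bonds, C5 carries S8 and the methyl group, and C5-C7 and C7-C6 are the two double bonds of the allene. At the transition state the reacting atoms O1, C6, C7, C5 and S8 form a ring of five atoms.

The bond orders are of Wiberg's kind, in the IAO basis and the charges are IAO charges, at B3LYP-D3(BJ)/def2-SVP. How long are the two reacting bonds at the saddle point, how far has each come, and which has come further? And what happens to the charges on S8 and O1 on the way there?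

The optimised saddle point, with a single imaginary frequency of 362i cm-1, has C5-S8 at 2.35 Å and C6-O1 at 1.94 Å at the transition state. Against these stand C6-O1 at 1.43 Å at the reactant end of the path and C5-S8 at 1.82 Å at the product end of the path. In terms of bonding, the saddle point carries a C5-S8 bond order of 0.28 at the transition state and a C6-O1 bond order of 0.43. C5-S8 has covered 38% of the way to its product bond order, and C6-O1 has covered 54% of the way to its product bond order. C6-O1 is further along than C5-S8 at the transition state. On average the two forming and breaking bonds stand at 46% of their change in bond order at the transition state, with a synchronicity of 0.83 at the transition state. Where between reactant and product does this point lie? The transition state is central, and along the path the bonds change in one stage.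

At sulfur the calculation places S8 with a charge of 1.19 e at the reactant end of the path and S8 with a charge of 1.42 e at the transition state. The bridging oxygen shows O1 with a charge of -0.57 e at the reactant end of the path and O1 with a charge of -0.73 e at the transition state.

How high is the saddle point, and where does the step end? Here the level is ωB97M-V/def2-TZVP//B3LYP-D3(BJ)/def2-SVP in the gas phase, energies are told in free energy (low modes after Grimme, 1 atm) and a barrier is measured from the reactant at its lowest located minimum, save where something else is named. For the climb, the calculation gives a 31.6 kcal/mol barrier at ωB97M-V/def2-TZVP//B3LYP-D3(BJ)/def2-SVP in the gas phase, in free energy (low modes after Grimme, 1 atm), above the reactant at its lowest located minimum. The step closes with a -12.0 kcal/mol reaction energy at ωB97M-V/def2-TZVP//B3LYP-D3(BJ)/def2-SVP in the gas phase, in free energy (low modes after Grimme, 1 atm), between the reactant and the product, each at its lowest located minimum.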